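The groups on and next to the reacting atoms stand in the structures as drawn: `C/[N+:1]([O-:4])=[CH:3]/c1ccc(F)cc1.FC(F)(F)[C:7]#[CH:9]>>C[N:1]1[O:4][CH:9]=[C:7](C(F)(F)F)[C@@H:3]1c1ccc(F)cc1`. As drawn, from left to right, this step is a 1,3-dipolar cycloaddition of a nitrone to an alkyne. In the nitrone, N1 bears a formal positive charge, a methyl group and O4, which bears a formal negative charge; N1 is joined by a double bond to C3. C3 carries one hydrogen and a phenyl ring with fluorine at the position para to C3. Across the C3-N1 double bond, the methyl group and that aryl ring are drawn on opposite sides, which places the aryl ring on the side of O4. The alkyne is terminal: C9 bears one hydrogen, and C7 bears the trifluoromethyl group, its three fluorines on a carbon bonded directly to the triple bond. The labels pair the ends of the two molecules in one particular way. C3, the aryl-bearing carbon of the nitrone, meets C7, the carbon with the trifluoromethyl group, and O4 meets C9, the carbon with the hydrogen. Two bonds form, C3-C7 and O4-C9. C3-N1 drops to a single bond, and C7-C9 drops to a double bond. N1-O4 is drawn as a single bond on both sides of the arrow. The formal charges on N1 and O4 are gone in the product, a neutral molecule. What is new in it is a five-membered ring of N1, O4, C9, C7 and C3, with a ring double bond between C9 and C7 and a stereocentre at C3, which bears hydrogen, the aryl ring, N1 and C7. Geometries from B3LYP-D3(BJ)/def2-SVP; on them electronic energies in the gas phase, barriers from the separated molecules. This step's barrier is 4.7 kcal/mol at B3LYP-D3(BJ)/def2-SVP and 10.4 kcal/mol at B3LYP-D3(BJ)/def2-TZVP: it moves by +5.7 kcal/mol. The class's own record, 194 steps computed alike: a median move of +4.6 kcal/mol, eight of ten from +3.8 kcal/mol to +5.4 kcal/mol: this step lies over the upper end of that span. What to allow for on a next step of this class computed alike: 0.8 kcal/mol around the barrier at B3LYP-D3(BJ)/def2-SVP with the class's median added, as in eight of ten or more of these steps. Tried on this step: 9.3 kcal/mol expected, 10.4 kcal/mol found at B3LYP-D3(BJ)/def2-TZVP: off by 1.1 kcal/mol, outside the allowance.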